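The step under discussion is drawn as `C/[CH:7]=[CH:6]/[CH-:1][N+:9](c1cccc(F)c1)=[CH2:8]>>C[C@H:7]1[CH2:8][N:9](c2cccc(F)c2)[CH:1]=[CH:6]1`. N9 holds the formal positive charge and bears a fluorophenyl group, and it is doubly bonded to the methylene end, C8. C1, with the formal negative charge, is joined to N9 and to C6. C6 is doubly bonded to C7, and C7 carries a methyl group. The step drawn here, read from left to right, is a 1,5-electrocyclisation of a C-vinyl azomethine ylide. The product `C[C@@H]1C=CN(c2cccc(F)c2)C1` holds a five-membered ring.

The drawing fixes the bookkeeping. C8-C7 is the new bond, and it closes the ring. C1-C6 rises to a double bond. N9-C8 drops to a single bond, and C6-C7 drops to a single bond. The drawing leaves several matters open. How far apart are the two ring-closing carbons at the transition state? How far has each bond changed there? What charge do the two ends of the new bond carry? Does the path pass through an intermediate, and how high is the climb?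

For what concerns bonds and atoms, the bond orders are of Wiberg's kind, in the IAO basis and the charges are IAO charges, at B3LYP-D3(BJ)/def2-SVP. The optimised saddle structure has C8-C7 measuring 2.51 Å at the transition state, and the path ends with C8-C7 measuring 1.55 Å at the product end of the path. The new bond shows a C8-C7 bond order of 0.42 at the transition state, and C8-C7 has made 30% of its change in bond order. Around it, the same structure has a C1-C6 bond order of 1.49, an N9-C8 bond order of 1.24 and a C6-C7 bond order of 1.43. At the methylene end, the calculation has -0.35 e on C8 at the reactant end of the path and -0.30 e on C8 at the transition state. At the other end of the new bond, it has -0.17 e on C7 at the reactant end of the path and -0.15 e on C7 at the transition state.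

Where does this point lie between reactant and product? In this case, the saddle point is early. As for intermediates, the path runs in one stage.

For the energies, the setting, unless another is named: electronic energy with zero-point energy, M06-2X/def2-TZVP//B3LYP-D3(BJ)/def2-SVP, the gas phase, with a barrier measured from the reactant at its lowest located minimum. The climb to the saddle point comes out as a barrier of 9.3 kcal/mol at M06-2X/def2-TZVP//B3LYP-D3(BJ)/def2-SVP in the gas phase, in electronic energy with zero-point energy, above the reactant at its lowest located minimum. Where does the step end? The calculation closes it with a -44.2 kcal/mol reaction energy at M06-2X/def2-TZVP//B3LYP-D3(BJ)/def2-SVP in the gas phase, in electronic energy with zero-point energy, between the reactant and the product, each at its lowest located minimum.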